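Look at what sits on the reacting atoms in `[CH:2]#[N+:5][NH-:1].c1cc([C:3]#[CH:4])co1>>c1cc(-[c:3]2[nH:1][n:5][cH:2][cH:4]2)co1`. On the left, C2 carries one hydrogen and N1 carries one hydrogen, with N5 between them. On the alkyne, C4 carries a hydrogen and C3 carries the furan ring. Which bonds must form? C2-C4 is one new bond and N1-C3 is the other.

The step drawn here, read from left to right, is a 1,3-dipolar cycloaddition of a nitrile imine to an alkyne.

What would you expect from the drawing alone? The forecaster reasoned that a nitrile imine is a highly reactive dipole with a small orbital gap to the alkyne. It reasoned that neither end of the dipole carries a substituent, and that the barrier should therefore be low. The forecaster argued that the step trades a triple bond and a high-energy dipole for two new sigma bonds inside the new ring. It expected a very large release of electronic energy.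

So how high is the barrier? You need the convention first: here the level is ωB97M-V/def2-TZVP//B3LYP-D3(BJ)/def2-SVP in the gas phase, energies are told in electronic energy and a barrier is measured from the separated molecules, save where something else is named. The calculation gives a barrier of 9.1 kcal/mol in electronic energy above the separated molecules at ωB97M-V/def2-TZVP//B3LYP-D3(BJ)/def2-SVP in the gas phase. The blind forecast of 9.5 kcal/mol for the barrier in electronic energy above the separated molecules at ωB97M-V/def2-TZVP//B3LYP-D3(BJ)/def2-SVP in the gas phase proved 0.4 kcal/mol too high, which counts as a hit.

Now walk through the kinds of energy, one at a time. Next on the list stands a barrier of 10.0 kcal/mol in electronic energy with zero-point energy above the separated molecules at ωB97M-V/def2-TZVP//B3LYP-D3(BJ)/def2-SVP in the gas phase. Then comes a barrier of 9.6 kcal/mol in enthalpy above the separated molecules at ωB97M-V/def2-TZVP//B3LYP-D3(BJ)/def2-SVP in the gas phase. And what do you get for the free energy? You reach a barrier of 21.0 kcal/mol in free energy (harmonic, 1 atm) above the separated molecules at ωB97M-V/def2-TZVP//B3LYP-D3(BJ)/def2-SVP in the gas phase.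

The treatment of low modes after Grimme places each vibration's entropy between that of a harmonic oscillator and that of a free rotor: the softer the vibration, the closer to the rotor, while zero-point energy and enthalpy stay harmonic. That treatment yields a barrier of 21.6 kcal/mol in free energy (low modes after Grimme, 1 atm) above the separated molecules at ωB97M-V/def2-TZVP//B3LYP-D3(BJ)/def2-SVP in the gas phase. The standard state comes next: the harmonic treatment yields a barrier of 19.1 kcal/mol in free energy (harmonic, 1 M) above the separated molecules at ωB97M-V/def2-TZVP//B3LYP-D3(BJ)/def2-SVP in the gas phase, and the Grimme treatment yields a barrier of 19.7 kcal/mol in free energy (low modes after Grimme, 1 M) above the separated molecules at ωB97M-V/def2-TZVP//B3LYP-D3(BJ)/def2-SVP in the gas phase.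

Where does the count begin? Up to now it began at the separated molecules, yet the path itself starts from the complex of the two partners. From that complex you read a barrier of 13.3 kcal/mol in electronic energy above the complex of the two partners at ωB97M-V/def2-TZVP//B3LYP-D3(BJ)/def2-SVP in the gas phase. The same zero yields a barrier of 15.9 kcal/mol in free energy (harmonic, 1 atm) above the complex of the two partners at ωB97M-V/def2-TZVP//B3LYP-D3(BJ)/def2-SVP in the gas phase.

How far apart do the two zeros lie? Counted from the complex of the two partners the barrier in electronic energy at B3LYP-D3(BJ)/def2-SVP in the gas phase is 6.2 kcal/mol higher than counted from the separated molecules. One caution: in a basis of this size each partner borrows the other's basis functions once the two are close, which lowers the complex and the transition state by a few kcal/mol against the separated molecules (basis-set superposition).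

Where does the step lead? The path shows a reaction energy that comes to -103.6 kcal/mol in electronic energy between the minima at the two ends of the path at B3LYP-D3(BJ)/def2-SVP in the gas phase. It also shows a reaction energy that comes to -106.6 kcal/mol in electronic energy between the minima at the two ends of the path at ωB97M-V/def2-TZVP//B3LYP-D3(BJ)/def2-SVP in the gas phase. The two sides give a reaction energy that comes to -110.9 kcal/mol in electronic energy between the separate, relaxed molecules of the two sides at ωB97M-V/def2-TZVP//B3LYP-D3(BJ)/def2-SVP in the gas phase. The blind forecast of -88.0 kcal/mol for the reaction energy in electronic energy between the separate, relaxed molecules of the two sides at ωB97M-V/def2-TZVP//B3LYP-D3(BJ)/def2-SVP in the gas phase proved 22.9 kcal/mol too high.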